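Student: When the methyl group on the ring of this shift is replaced by a cyano group, what happens to the barrier?

Tutor: Start with what is drawn. The 4-methylphenyl member runs as `Cc1cc[c:8]([C:1](=[O:2])[N-:4][N+:7](C)(C)C)cc1>>Cc1cc[c:8]([N:4]=[C:1]=[O:2])cc1.C[N:7](C)C`. C1 carries the carbonyl oxygen O2 and is bonded to the ring carbon C8 and to N4, which bears a formal negative charge. Next to N4 stands N7, the positively charged nitrogen with its three methyl groups. As drawn, C8-N4 forms, and C8-C1 and N4-N7 break. The ring carbon C8 shifts from C1 to N4, and trimethylamine leaves.

The other member is `C[N+:7](C)(C)[N-:4][C:1](=[O:2])[c:8]1ccc(C#N)cc1`. The one change is the cyano group in place of the methyl group. It sits across the ring from C8, on neither a reacting atom nor a neighbour of one.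

The forecaster reasoned that C8 would take on partial positive character as the ring bridges C1 and N4. It reasoned that a methyl group would push density toward C8, and that a cyano group would pull density away. The forecaster expected the 4-methylphenyl member to have the lower barrier, and it guessed a value for the gap.

Barriers are counted from the minimum at the reactant end of the path; unless something else is named they are given in electronic energy, in the gas phase, at ωB97M-V/def2-TZVP//B3LYP-D3(BJ)/def2-SVP. On the direction of the effect, the blind forecast that the 4-methylphenyl member would have the lower barrier holds: the barrier in electronic energy above the minimum at the reactant end of the path at ωB97M-V/def2-TZVP//B3LYP-D3(BJ)/def2-SVP in the gas phase for the 4-methylphenyl member, 37.9 kcal/mol, is lower than that for the 4-cyanophenyl member, 40.9 kcal/mol. In the calculation, going from one ring to the other, the barrier in electronic energy above the minimum at the reactant end of the path at ωB97M-V/def2-TZVP//B3LYP-D3(BJ)/def2-SVP in the gas phase of the 4-cyanophenyl member lies 3.0 kcal/mol above that of the 4-methylphenyl member. The blind forecast of 3.0 kcal/mol for the gap by which the 4-methylphenyl member would lie below the other, both barriers taken in electronic energy above the minimum at the reactant end of the path at ωB97M-V/def2-TZVP//B3LYP-D3(BJ)/def2-SVP in the gas phase, came out exactly right, which counts as a hit.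

Now for the two transition states. By bond order is meant the Wiberg bond order in the IAO basis, by charge the IAO charge, at B3LYP-D3(BJ)/def2-SVP. Begin at C8, the ring carbon across from the changed group. The calculation has C8 with a charge of 0.03 e at the transition state of the 4-methylphenyl member, and beside it stands C8 with a charge of 0.05 e at the transition state of the 4-cyanophenyl member.

Next come the bonds, with N4-N7 set against C8-N4 and C8-C1 in each member. At the transition state of the 4-methylphenyl member, N4-N7 is further along than C8-N4, and at the transition state of the 4-methylphenyl member, N4-N7 is further along than C8-C1. For the 4-cyanophenyl ring, at the transition state of the 4-cyanophenyl member, C8-N4 is less advanced than N4-N7, and N4-N7 is further along than C8-C1 at the transition state of the 4-cyanophenyl member. As for the place on the path, the transition state is central in both members. Set side by side, the two members are about the same in the C8-N4 distance, the C8-C1 distance, the N4-N7 distance, the charge on C1, the charge on N4 and the charge on N7, all at the transition state.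

Where does the step end? The reaction energy in electronic energy between the minima at the two ends of the path at ωB97M-V/def2-TZVP//B3LYP-D3(BJ)/def2-SVP in the gas phase for the 4-cyanophenyl member, -21.1 kcal/mol, is higher than that for the 4-methylphenyl member, -22.7 kcal/mol.

One look at the geometry's own level remains. The calculation there gives a barrier of 34.2 kcal/mol in electronic energy above the minimum at the reactant end of the path at B3LYP-D3(BJ)/def2-SVP in the gas phase for the 4-methylphenyl member. Beside it stands a barrier of 37.1 kcal/mol in electronic energy above the minimum at the reactant end of the path at B3LYP-D3(BJ)/def2-SVP in the gas phase for the 4-cyanophenyl member.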